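Exam question: what barrier does the calculation give for this step of one molecule, and what allowance does its class give for a next step? As drawn, in `NC1C(=O)[O:2][C:4]([CH2:1]O)=[CH:9]1>>NC1C(=O)[O+:2]=[C-:4][CH:9]1[CH2:1]O`, C4 bears the hydroxymethyl group through its carbon C1 and is bonded to the ring oxygen O2, while C9 beside it bears one hydrogen. A carbon-carbon bond forms, a carbon-carbon bond breaks, a carbon-oxygen single bond becomes a double bond and a carbon-carbon double bond becomes a single bond: this step and the other members of its class, steps that start from one molecule, taken from a public data set and computed anew, share this pattern of bonds. Of a structure only the changing bonds, and which of them have an atom in common, decide on membership; 10 non-hydrogen atoms is the largest member's size.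

The reactant is a lactone with a ring of five atoms: O2, C4, C9, the carbon bearing the amino group and the carbonyl carbon, which is bonded to O2. C4 and C9 share the ring's carbon-carbon double bond, and the amino-bearing carbon is bonded to C9. C1 is a methylene carbon with a hydroxyl group, outside the ring. At the saddle point C1, C4 and C9 form a ring of three atoms, with O2 outside it. C1-C4 breaks and C1-C9 forms, which moves the hydroxymethyl group from C4 to C9. C4-C9 drops to a single bond and C4-O2 rises to a double bond. The product has C1-C9 as its new bond: C9 bears the hydroxymethyl group and its hydrogen, O2 carries a formal positive charge, and C4, with a formal negative charge, bears no group and no hydrogen.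

Both barriers are electronic energies in the gas phase, counted from the minimum at the reactant end of the path, on geometries from B3LYP-D3(BJ)/def2-SVP. -2.7 kcal/mol: by so much this step's barrier moves from B3LYP-D3(BJ)/def2-SVP, 75.7 kcal/mol, to ωB97M-V/def2-TZVP, 73.0 kcal/mol. For that change the class's median is -2.7 kcal/mol over 73 steps computed alike; eight of ten lie between -4.4 kcal/mol and -0.3 kcal/mol; this step lies inside that span. The barrier at ωB97M-V/def2-TZVP of a next step computed alike is estimated by its barrier at B3LYP-D3(BJ)/def2-SVP with the class's median added, give or take 2.4 kcal/mol: in the class itself that held for eight of ten or more of the steps. This step itself: 75.7 kcal/mol at B3LYP-D3(BJ)/def2-SVP against 73.0 kcal/mol at ωB97M-V/def2-TZVP, 2.7 kcal/mol apart; with the median added 73.0 kcal/mol, 0.0 kcal/mol apart: within the allowance. This step is itself among the 73 steps counted.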